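I begin with the drawing: `C/[CH:3]=[CH:9]/[CH:1]=[CH2:7].C1COC(C[CH:8]=[O:2])O1>>C[C@@H:3]1[CH:9]=[CH:1][CH2:7][O:2][C@@H:8]1CC1OCCO1`. The forecaster thought of the aldehyde above all. It reasoned that this carbonyl group would be unactivated. It argued that no strong Lewis acid or electron-withdrawing group would be there to help.

As drawn, from left to right, this step is a hetero-Diels-Alder reaction of a diene with a heterodienophile.

Partner A is `[CH2:7]=[CH:1]/[CH:9]=[CH:3]/C`, which bears C1, C3, C7 and C9, and partner B is `[O:2]=[CH:8]CC1OCCO1`, which bears O2 and C8.

I read the atoms off before I go on. C3 carries the methyl group. C7 is the bare methylene end. C8 is the carbonyl carbon, and O2 is its oxygen. A ring with two oxygens hangs on the carbon next to C8. Two bonds form: C3-C8 and C7-O2. C9-C1 rises to a double bond. C3-C9 drops to a single bond, C1-C7 drops to a single bond, and C8-O2 drops to a single bond. The new ring has six atoms: C3, C9, C1, C7, O2 and C8. That much I can commit to from the drawing.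

Now I follow the forecaster's reasoning step by step. It expected the barrier to stand above that of a reaction between carbon partners alone. The forecaster reasoned that the methyl group would raise the electron density at C3, which is probably mistaken, as a methyl group there pushes the density towards C9 and the far end, C7. On that premise it expected C3 to attack the electrophilic carbonyl carbon C8. The forecaster concluded that C3-C8 would be the shorter of the two forming bonds at the transition state. It argued that oxygen would be the poorer partner, and that C7-O2 would stay the longer one. It pictured both new bonds as partly made. The transition state should be central.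

I take the distances now, one at a time. The optimised saddle point has C3-C8 measuring 2.06 Å at the transition state. The forecast of 2.05 Å for C3-C8 came out 0.01 Å too short, which counts as a hit. The carbon-oxygen contact is my next stop. The same structure has C7-O2 measuring 2.00 Å. Turning to that distance, the forecast of 2.25 Å for C7-O2 came out 0.25 Å too long. The guess that C3-C8 would be the shorter forming bond did not hold. Then comes the finished ring, with C3-C8 measuring 1.54 Å at the product end of the path and C7-O2 measuring 1.41 Å.

How far have the bonds come? I fix my terms here: by bond order is meant the Wiberg bond order in the IAO basis, by charge the IAO charge, at B3LYP-D3(BJ)/def2-SVP. The saddle point carries a C3-C8 bond order of 0.45 at the transition state and a C7-O2 bond order of 0.38. In terms of progress, C3-C8 has made 47% of its change in bond order, and C7-O2 has made 38% of its change in bond order. On average the two forming bonds stand at 43% of their change in bond order. The diene carbons show a C9-C1 bond order of 1.43, a C3-C9 bond order of 1.38 and a C1-C7 bond order of 1.46. The carbonyl group keeps a C8-O2 bond order of 1.42. I also note a synchronicity of 0.90 at the transition state. Along the path the bonds change in one stage. The blind forecast that the transition state would be central holds: the transition state is central.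

Where does the charge go? I look at the frontier levels, and I start with the HOMO of partner A at -6.2 eV at B3LYP-D3(BJ)/def2-SVP and the LUMO of partner B at -0.8 eV at B3LYP-D3(BJ)/def2-SVP. The gap from the HOMO of partner A to the LUMO of partner B at B3LYP-D3(BJ)/def2-SVP, 5.4 eV, is smaller than the gap from the HOMO of partner B to the LUMO of partner A at B3LYP-D3(BJ)/def2-SVP, 6.2 eV. Partner A has given up 0.20 e of charge at the transition state, and partner B has taken up 0.20 e of charge at the transition state. At the methylene end I compare a charge of -0.30 e on C7 at the reactant end of the path with a charge of -0.13 e on C7 at the transition state. Next I set a charge of 0.27 e on C8 at the reactant end of the path beside a charge of 0.16 e on C8 at the transition state.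

Now I turn to the energy. What follows is electronic energy at B3LYP-D3(BJ)/def2-TZVP on geometries from B3LYP-D3(BJ)/def2-SVP in the gas phase, with each barrier counted from the separated molecules, wherever nothing else is named. The step as a whole comes with a reaction energy that comes to -18.5 kcal/mol between the separate, relaxed molecules of the two sides, in electronic energy at B3LYP-D3(BJ)/def2-TZVP//B3LYP-D3(BJ)/def2-SVP in the gas phase. I check the medium once. Going from the gas phase to the SMD (solvation model based on density) continuum model of toluene at B3LYP-D3(BJ)/def2-SVP, in electronic energy, raises the barrier, counted from the separated molecules, by 1.2 kcal/mol. I check a second medium. Going from the gas phase to the SMD (solvation model based on density) continuum model of acetonitrile at B3LYP-D3(BJ)/def2-SVP, in electronic energy, raises the barrier, counted from the separated molecules, by 1.5 kcal/mol. The climb itself is my final question. Level after level on the same structures (the saddle point and the minima on both sides, from B3LYP-D3(BJ)/def2-SVP), the barrier in electronic energy above the separated molecules in the gas phase reads 20.9 kcal/mol at B3LYP-D3(BJ)/def2-SVP, 20.1 kcal/mol at B3LYP-D3(BJ)/6-31G(d), 24.2 kcal/mol at ωB97X-D/def2-SVP, 27.1 kcal/mol at ωB97X-D/def2-TZVP and 24.2 kcal/mol at B3LYP-D3(BJ)/def2-TZVP. The blind forecast of 26.0 kcal/mol for the barrier in electronic energy above the separated molecules at B3LYP-D3(BJ)/def2-TZVP//B3LYP-D3(BJ)/def2-SVP in the gas phase came out 1.8 kcal/mol too high, which counts as a hit. With the geometries unchanged, a better level, ωB97M-V/def2-TZVP, gives this step a barrier of 25.6 kcal/mol and a reaction energy of -26.8 kcal/mol.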